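`C[C:8]1=[C:7](c2ccccc2Cl)[CH2:6]S[CH2:3]1`

Let me read the reacting atoms one at a time. C3 carries H3 and is bonded to the ring sulfur and to C8. C6 carries H6 and is bonded to the same sulfur and to C7. C8 bears a methyl group. C7 bears a phenyl ring with a chlorine next to its point of attachment. C7 and C8 share the drawn double bond. So each carbon that gives up a hydrogen has sulfur on one side and the double bond on the other.

I write the step out: `C[C:8]1=[C:7](c2ccccc2Cl)[CH2:6]S[CH2:3]1>>C[c:8]1[c:7](-c2ccccc2Cl)[cH:6]s[cH:3]1.[H][H]`.

As drawn, from left to right, this step is a loss of dihydrogen from a five-membered ring (a 1,4-elimination across the ring).

Now the bookkeeping. C3-H3 breaks. H6-C6 breaks. H6-H3 forms.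

What should happen along the way? The forecaster reasoned that no intermediate was plausible here. A path through a carbanion or radical would lie far higher, so the step should run in one stage through a single transition state. The forecaster argued that the carbon-hydrogen bonds had to lengthen before the two hydrogens came close enough to bond, so C3-H3 should change before H6-H3. The forecaster thought the hydrogens had to travel toward each other to reach the top, so the transition state should be late. The forecaster expected stabilisation building up in the ring to soften the barrier somewhat.

Now I go to the calculation. Unless the sentence names something else, read every energy as electronic energy at B3LYP-D3(BJ)/def2-SVP in the gas phase and every barrier as measured from the minimum at the reactant end of the path. Charges are IAO charges and bond orders are Wiberg bond orders in the IAO basis.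

How many stages does the path have? The blind forecast that the path would run in one stage holds: the path runs in one stage.

I follow H6-H3, H6-C6 and C3-H3. The point at 27% of the stretch of the path in which the bonds change has an electronic energy at B3LYP-D3(BJ)/def2-SVP in the gas phase of 57.7 kcal/mol above the minimum at the reactant end of the path, with 1.17 Å for H6-H3 (bond order 0.27), 1.43 Å for H6-C6 (0.62), 1.45 Å for C3-H3 (0.61).

Where does the transition state lie? The transition state is reached at 37% of the stretch of the path in which the bonds change. The blind forecast that the transition state would be late does not hold: the three forming and breaking bonds have made 50% of their change in bond order at the transition state, on average: by that measure (under 40% early, over 60% late) it is central; where it lies on the way, in per cent of the stretch, is another measure.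

How high is that top? The calculation gives a 64.4 kcal/mol barrier at ωB97M-V/def2-TZVP//B3LYP-D3(BJ)/def2-SVP in the gas phase, in electronic energy, above the minimum at the reactant end of the path. The path itself has a 60.6 kcal/mol barrier at B3LYP-D3(BJ)/def2-SVP in the gas phase, in electronic energy, above the minimum at the reactant end of the path. The blind forecast of 42.0 kcal/mol for the barrier in electronic energy above the minimum at the reactant end of the path at B3LYP-D3(BJ)/def2-SVP in the gas phase came out 18.6 kcal/mol too low.

Do the two carbon-hydrogen bonds move as a pair? Along the path C3-H3 and H6-C6 change together.

And how do C3-H3 and H6-H3 stand in sequence? The blind forecast that C3-H3 would change before H6-H3 along the path has the numbers leaning in its favour: the bond orders put C3-H3 ahead, though not by enough on every measure for a firm call.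

I return to H6-H3, H6-C6 and C3-H3 once more. The point at 100% of the stretch of the path in which the bonds change has an electronic energy at B3LYP-D3(BJ)/def2-SVP in the gas phase of 36.1 kcal/mol above the minimum at the reactant end of the path, with 0.77 Å for H6-H3 (bond order 0.93), 2.14 Å for H6-C6 (0.04), 2.16 Å for C3-H3 (0.04).

The point at 100% of that stretch is not the path's end: its energy stands 20.5 kcal/mol above the minimum at the product end of the path. The step carries a reaction energy of 15.6 kcal/mol at B3LYP-D3(BJ)/def2-SVP in the gas phase, in electronic energy, between the minima at the two ends of the path.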